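`O=C1CC[N+:3](=[CH2:5])[N-:8]1.C1CC1[C:4]#[CH:2]>>O=C1CC[N:3]2[CH2:5][CH:2]=[C:4](C3CC3)[N:8]12`

`O=C1CC[N+:3](=[CH2:5])[N-:8]1.COC[C:4]#[CH:2]>>COC[C:4]1=[CH:2][CH2:5][N:3]2CCC(=O)[N:8]21`

The two reactions shown share their class: either one, taken from left to right as drawn, is a 1,3-dipolar cycloaddition of an azomethine imine to an alkyne.

The single change between the two drawings is the group on C4: a cyclopropyl group in the cyclopropyl member, a methoxymethyl group in the methoxymethyl member. The left-hand side of each reaction holds two separate molecules. One is common to both members: a five-membered ring containing N3, N8, a carbonyl carbon and two methylene carbons, with a formal positive charge on N3, a formal negative charge on N8, and C5 outside the ring, double-bonded to N3. The other is an alkyne, with a triple bond between C2, which carries a hydrogen, and C4. The right-hand side of each reaction holds one neutral molecule of two five-membered rings that share N3 and N8. In both members, C5-C2 and N8-C4 form, and they close the new ring of N3, C5, C2, C4 and N8. C5-N3 drops to a single bond, and C2-C4 is a double bond on the right-hand side. The changed group stands directly on C4 on both sides, so it sits on an atom whose bonds change. In the cyclopropyl member a ring carbon of the group is bonded to C4; in the methoxymethyl member a methylene carbon is, and the oxygen is attached to that carbon.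

For both members the reaction energy is taken between the separate, relaxed molecules of the two sides, right-hand side less left-hand side; the level B3LYP-D3(BJ)/def2-SVP and electronic energy are common to the four reaction energies; reactants and products keep their gas-phase structures, and the solvent model is applied to these in a single-point calculation; lower means more negative or less positive, and a lower member is named only where the two differ by more than 1.0 kcal/mol.

The cyclopropyl member's reaction energy in the gas phase amounts to -61.8 kcal/mol, the methoxymethyl member's to -63.4 kcal/mol, so that the methoxymethyl member lies 1.6 kcal/mol lower.

The reaction energies in a conductor-like polarizable continuum model of acetonitrile are -51.9 kcal/mol (the cyclopropyl member) and -53.9 kcal/mol (the methoxymethyl member); the two differ by 2.0 kcal/mol, with the methoxymethyl member the lower.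

Subtracting the cyclopropyl member's reaction energy from the methoxymethyl member's gives the energy of a formal exchange: the methoxymethyl member's reaction forwards, the cyclopropyl member's backwards.

The cyclopropyl member's reaction energy shifts by +9.9 kcal/mol between the gas phase and the conductor-like model of acetonitrile; the methoxymethyl member's shifts by +9.5 kcal/mol; that takes the difference from -1.6 kcal/mol to -2.0 kcal/mol: a change of 0.4 kcal/mol.

In this class, where 263 pairs of 257 reactions are counted, a reaction energy shifts by 5.7 kcal/mol in the median, a difference by 0.6 kcal/mol (sizes only); eight in ten differences change by 1.3 kcal/mol at most; of 197 pairs with a lower member in the gas phase, that member is still the lower in the conductor-like model of acetonitrile in 179, the other one in none, and the call is too close in 18; this pair was itself counted for the class.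

If a pair is a new one of this class, estimate the difference in the conductor-like model of acetonitrile by the one in the gas phase; eight times out of ten the two lie within 1.3 kcal/mol; of the 197 ranked pairs the ranking survives in 179; one reaction energy alone shifts by 5.7 kcal/mol in the median, at least double the 0.6 kcal/mol of a difference; agreement between the two settings is counted; the accuracy of the continuum model is a separate matter.

For this pair the rule is off by 0.4 kcal/mol, a miss within the 1.3 kcal/mol that covers eight pairs in ten; the methoxymethyl member stays the lower member, in the gas phase and in the conductor-like model of acetonitrile.

How often such an estimate holds was counted on some computed cases of the class; for further cases it may hold less often.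

B3LYP-D3(BJ)/def2-SVP puts the gas-phase reaction energies too low: on the same geometries ωB97M-V/def2-TZVP gives -58.9 kcal/mol for the cyclopropyl member and -60.5 kcal/mol for the methoxymethyl member.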